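On seeing `c1nc(ccc1O)C1CC[N:1](CC1)CC(=O)Nc1cc(ccc1)C.[Br:2][CH2:3]C=C>>C=C[CH2:3][N@+:1]1(CC(=O)Nc2cccc(C)c2)CC[C@@H](c2ccc(O)cn2)CC1.[Br-:2]`, the forecaster thought of two neutral molecules becoming a charge-separated pair. The change drawn is an SN2 attack on an alkyl halide by a tertiary amine. The ring nitrogen N1 of the substrate bears the amide arm, and C3 of the allyl bromide bears the bromine. N1-C3 forms and C3-Br2 breaks. In the product N1 carries a formal positive charge, and bromide stands apart as an anion.

The forecaster judged the step intrinsically uphill because that separation would have nothing to stabilise it. Bromide should be a good leaving group, and the neighbouring vinyl group should stabilise the carbon under attack at C3. N1 should be a fairly basic nitrogen, though the amide carbonyl one carbon away might reduce its nucleophilicity slightly. The forecaster reasoned that the amide hydrogen could reach round to the departing bromine and ease its growing negative charge. It argued that the large substrate would offer polarisable surface and contact with its partner. The forecaster reasoned that a small amine with a methyl bromide would serve as a reference, and that the allyl activation, the amide hydrogen and that contact would each take kilocalories off its barrier. The forecaster inferred that the carbon-bromine bond would have to stretch well beyond its normal length, and that the forming N1-C3 bond would be fairly short though clearly longer than a finished ammonium bond.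

The source of coordinates and energies is a neural network potential, OrbMol v2. The scale is gas-phase electronic energy, from the isolated molecules, unless said otherwise. The climb comes out as a barrier of 22.0 kcal/mol, and the blind forecast of 10.0 kcal/mol for the barrier turned out 12.0 kcal/mol too low. A single initial conformer underlies the barrier.

Next come the bonds themselves. GFN2-xTB supplied the Wiberg bond orders and the charges. The computed structure carries N1-C3 with a bond order of 0.38 at the saddle point and C3-Br2 with a bond order of 0.42. Across the two molecules, the substrate has given up charge at the saddle point, and the allyl bromide has taken up charge at the transition state.

For the breaking bond, the optimised structures give C3-Br2 of length 1.96 Å at the reactant end and C3-Br2 measuring 2.58 Å at the transition state. The forecast of 2.50 Å for C3-Br2 turned out 0.08 Å too short. The forming bond appears with N1-C3 at 1.53 Å at the path's product end and N1-C3 measuring 1.95 Å at the transition state. The forecast of 2.05 Å for N1-C3 ended up 0.10 Å too long. The potential approximates ωB97M-V with def2-TZVPD.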